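What could the forecaster see? It had the drawn structures and the list of bonds that change, and it had no number from the calculation. The reaction as drawn is `C[C:3](=[O:7])[C:10](c1cccnc1)=[C:5]=[O:8].C[C:2](C(F)(F)F)=[O:1]>>C[C:3]1=[C:10](c2cccnc2)[C:5](=[O:8])[O:1][C@:2](C)(C(F)(F)F)[O:7]1`. As drawn, from left to right, this step is a [4+2] cycloaddition of an alpha-oxoketene with a carbonyl compound to a 1,3-dioxin-4-one. Partner A is `C[C:3](=[O:7])[C:10](=[C:5]=[O:8])c1cccnc1`, which bears C3, C5, O7, O8 and C10, and partner B is `C[C:2](=[O:1])C(F)(F)F`, which bears O1 and C2.

What does the drawing itself settle? O7-C2 and C5-O1 are the two bonds that form. The ring of the product holds six atoms. C3-C10 rises to a double bond, and O7-C3, C10-C5 and C2-O1 each drop to a single bond. C3 carries a methyl group and O7, C10 carries the pyridyl ring, and C5 carries O8. C2 carries a methyl group and a trifluoromethyl group.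

How long should the two new bonds be at the transition state? The forecaster reasoned that C5, the central ketene carbon, would be the most electrophilic site of the system. It expected the acetyl group and the pyridyl ring on C10 to pull further density away from C5. O1 should add to C5 readily, so C5-O1 was expected to be the shorter of the two bonds. The forecaster thought that the trifluoromethyl group would make C2 very electrophilic, and that O7 would gain nucleophilic character through conjugation into the ketene. It expected the methyl and trifluoromethyl groups on C2 to keep the O7-C2 distance longer.

How high should the barrier be? The forecaster reasoned that a highly reactive ketene and a partner activated by fluorination should give a barrier lower than that of an ordinary carbonyl. It expected the bending of the ketene unit to cost energy.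

Where on the path should the transition state lie? The forecaster judged that it would be central.

What are the two distances in the calculation? The path finishes with an O7-C2 distance of 1.42 Å at the product end of the path, and the optimised transition state has an O7-C2 distance of 2.05 Å at the transition state. The forecast of 2.35 Å for O7-C2 was 0.30 Å too long. For the bond at the ketene carbon, the product end has a C5-O1 distance of 1.39 Å at the product end of the path, and the transition state has a C5-O1 distance of 2.07 Å at the transition state. The forecast of 1.85 Å for C5-O1 was 0.22 Å too short. O7-C2 at the transition state, 2.05 Å, and C5-O1, 2.07 Å, are about the same.

How high is the barrier? What follows is electronic energy with zero-point energy at ωB97M-V/def2-TZVP on geometries from B3LYP-D3(BJ)/def2-SVP in the gas phase wherever nothing else is named, with each barrier counted from the separated molecules. In the calculation the step has a 5.0 kcal/mol barrier in electronic energy with zero-point energy above the separated molecules at ωB97M-V/def2-TZVP//B3LYP-D3(BJ)/def2-SVP in the gas phase. The blind forecast of 13.0 kcal/mol for the barrier in electronic energy with zero-point energy above the separated molecules at ωB97M-V/def2-TZVP//B3LYP-D3(BJ)/def2-SVP in the gas phase was 8.0 kcal/mol too high. For the whole step the calculation arrives at a -28.4 kcal/mol reaction energy in electronic energy with zero-point energy between the separate, relaxed molecules of the two sides at ωB97M-V/def2-TZVP//B3LYP-D3(BJ)/def2-SVP in the gas phase.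

What does it cost to bring the two molecules into shape? The electronic distortion energy of partner A at B3LYP-D3(BJ)/def2-SVP in the gas phase, 14.9 kcal/mol, is larger than that of partner B, 5.3 kcal/mol. Once distorted, the partners show an electronic interaction energy of -21.4 kcal/mol between the two distorted partners at the transition state at B3LYP-D3(BJ)/def2-SVP in the gas phase.

The charges are IAO charges and the bond orders are of Wiberg's kind, in the IAO basis, at B3LYP-D3(BJ)/def2-SVP. Which way does charge move? The gap from the HOMO of partner B to the LUMO of partner A at B3LYP-D3(BJ)/def2-SVP, 6.0 eV, is larger than the gap from the HOMO of partner A to the LUMO of partner B at B3LYP-D3(BJ)/def2-SVP, 5.2 eV. Partner A has given up 0.03 e of charge at the transition state, and partner B has taken up 0.03 e of charge at the transition state.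

How far have the bonds come? The optimised structure carries a bond order of 0.23 for O7-C2 at the transition state and a bond order of 0.21 for C5-O1. Within partner A it carries a bond order of 1.21 for C3-C10, a bond order of 1.58 for O7-C3 and a bond order of 1.39 for C10-C5. Within partner B the carbonyl group has a bond order of 1.63 for C2-O1. O7-C2 has covered 25% of the way to its product bond order, and C5-O1 has covered 22% of the way to its product bond order. The two forming bonds have made 24% of their change in bond order on average. The structure has a synchronicity of 0.93 at the transition state. Along the path O7-C2 and C5-O1 change together, and the path has a single stage. The blind forecast that the transition state would be central does not hold: the saddle point is early.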